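In the alkene `C[C:1](C)=[CH:9]C(F)(F)F`, C1 bears two methyl groups and C9 bears a trifluoromethyl group and a hydrogen. In `C[C:1](C)=[CH:9]F`, C1 bears the same two methyl groups and a single fluorine stands on C9 in place of the trifluoromethyl group. The partner in both reactions is the peracid `CC(C)C(=O)OO`. Drawn with labels, the trifluoromethyl member reads `C[C:1](C)=[CH:9]C(F)(F)F.CC(C)[C:8](=[O:4])[O:7][OH:5]>>C[C:1]1(C)[C@H:9](C(F)(F)F)[O:5]1.CC(C)[C:8]([OH:4])=[O:7]`. The fluoro member changes the same bonds. C1-O5 and C9-O5 form, H5-O4 forms, and O5-H5 and O5-O7 break. The varied group therefore sits directly on an atom that gains a bond to O5.

From the structures one would expect O5 to act as an electron-poor partner and the pi bond of the alkene to act as the nucleophile. The forecaster reasoned that whatever pulled electron density out of the double bond would raise the barrier. Fluorine on C9 would withdraw density through the sigma framework, and its lone pairs would push some back into the pi system. The trifluoromethyl group should withdraw strongly through its three polar carbon-fluorine bonds, and it would have no lone pairs to give back. The forecaster thought this group would also add a cost to the approach of the peracid. The forecaster concluded that the fluoro member would have the lower barrier, and it also guessed the size of the gap.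

Unless something else is named, barriers are counted from the separated molecules and given in electronic energy, in the gas phase, at ωB97M-V/def2-TZVP//B3LYP-D3(BJ)/def2-SVP. The blind forecast that the fluoro member would have the lower barrier holds: the barrier in electronic energy above the separated molecules at ωB97M-V/def2-TZVP//B3LYP-D3(BJ)/def2-SVP in the gas phase for the fluoro member, 22.6 kcal/mol, is lower than that for the trifluoromethyl member, 26.5 kcal/mol. On the size of the difference, the blind forecast of 4.0 kcal/mol for the gap by which the fluoro member would lie below the other, both barriers taken in electronic energy above the separated molecules at ωB97M-V/def2-TZVP//B3LYP-D3(BJ)/def2-SVP in the gas phase, came out 0.1 kcal/mol too large, which counts as a hit. In the calculation, the barrier in electronic energy above the separated molecules at ωB97M-V/def2-TZVP//B3LYP-D3(BJ)/def2-SVP in the gas phase of the fluoro member lies 3.9 kcal/mol below that of the trifluoromethyl member.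

Each transition state can now be read bond by bond. By bond order is meant the Wiberg bond order in the IAO basis, by charge the IAO charge, at B3LYP-D3(BJ)/def2-SVP. The transition state is early in both members. The varied group stands on C9. The question opens with C9-O5 and its partner C1-O5. At the transition state of the trifluoromethyl member, C9-O5 is further along than C1-O5, whereas at the transition state of the fluoro member, C9-O5 and C1-O5 are about equally far along. Then comes the hydrogen moving between O5 and O4. At the transition state of the trifluoromethyl member, C9-O5 is further along than H5-O4, and at the transition state of the fluoro member, H5-O4 is less advanced than C9-O5. At the transition state of the trifluoromethyl member, H5-O4 and O5-H5 are about equally far along. The peroxide bond O5-O7 remains. O5-O7 is further along than H5-O4 at the transition state of the trifluoromethyl member, and at the transition state of the fluoro member, H5-O4 is less advanced than O5-O7. The two members are about the same in the mean share of their change in bond order that the several forming and breaking bonds have made, the charge on O5, the charge on H5, the charge on O7, the charge on O4 and the synchronicity, all at the transition state.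

Both products close a ring through C1, C9 and O5. Where the step ends, the reaction energy in electronic energy between the separate, relaxed molecules of the two sides at ωB97M-V/def2-TZVP//B3LYP-D3(BJ)/def2-SVP in the gas phase for the trifluoromethyl member, -49.9 kcal/mol, is higher than that for the fluoro member, -57.0 kcal/mol. The charges on the two alkene carbons at the transition state come next. At C9, the charge on C9 at the transition state of the trifluoromethyl member, -0.10 e, is more negative than that at the transition state of the fluoro member, 0.23 e. At C1, the charge on C1 at the transition state of the fluoro member, 0.09 e, is more negative than that at the transition state of the trifluoromethyl member, 0.15 e. Does the charge on C1 go along with the barrier in this pair?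

In this pair the lower barrier in electronic energy above the separated molecules at ωB97M-V/def2-TZVP//B3LYP-D3(BJ)/def2-SVP in the gas phase goes with the less positive charge on C1 at the transition state.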